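What can be read off the drawing before any number is asked for? The reactant `c1cc([C@@H:7]([C:6]#[CH:8])[O:2][CH:5]=[CH2:9])co1` has a carbon, C7, that carries three things: a furan ring attached through one of its carbons, an ethynyl group made of C6 and C8, and the ether oxygen O2. On the other side of O2 stands a vinyl group, C5 and C9. The product `c1cc([CH:7]=[C:6]=[CH:8][CH2:9][CH:5]=[O:2])co1` has an aldehyde at C5 and O2, a methylene at C9, and an allene running over C8, C6 and C7, with the furan ring still on C7. Comparing the two drawings, C9-C8 forms and O2-C7 breaks. C5-O2 rises to a double bond and C7-C6 rises to a double bond. C9-C5 drops to a single bond, and the triple bond C6-C8 is drawn as a double bond in the product. The reacting atoms form a ring of six at the transition state.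

What would somebody expect who saw only this? The forecaster reasoned that the shift is pericyclic and should deliver the carbonyl group and the new carbon-carbon bond in a single cyclic reorganisation, so that no intermediate would appear. It reasoned that the furan ring, conjugated with C7, should stabilise the character that develops there as the carbon-oxygen bond stretches, so that the breaking would run ahead of the forming. The forecaster thought the alkyne a poor partner for the new bond, which should delay that bond further. It expected both bonds to be about midway in their change at the top, so that the transition state would be central. For the height, the forecaster argued that the furan ring should take something off the barrier of a plain shift of this kind, while the alkyne should add something back.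

A sceptic needs conventions before numbers. For the energies, unless something else is named, an energy here is an electronic energy at B3LYP-D3(BJ)/def2-SVP in the gas phase, and a barrier is counted from the minimum at the reactant end of the path. For the bonds, bond orders are Wiberg bond orders in the IAO basis and charges are IAO charges.

Where do the atoms stand at the start of the stretch that matters? Looking at the gap between the two carbon ends and at the ether bond, 2% into the stretch of the path in which the bonds change, the electronic energy at B3LYP-D3(BJ)/def2-SVP in the gas phase stands at 11.3 kcal/mol above the minimum at the reactant end of the path; C9-C8 is 2.85 Å long (bond order 0.03), O2-C7 is 1.48 Å long (0.86).

How high is the top? The path shows a barrier in electronic energy above the minimum at the reactant end of the path at B3LYP-D3(BJ)/def2-SVP in the gas phase that comes to 22.7 kcal/mol. A second level on the same geometry yields a barrier in electronic energy above the minimum at the reactant end of the path at ωB97M-V/def2-TZVP//B3LYP-D3(BJ)/def2-SVP in the gas phase that comes to 29.4 kcal/mol. As to the height, the blind forecast of 27.0 kcal/mol for the barrier in electronic energy above the minimum at the reactant end of the path at B3LYP-D3(BJ)/def2-SVP in the gas phase lies 4.3 kcal/mol over the calculated value.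

Where along the stretch does that top lie? The transition state comes at 41% of the stretch of the path in which the bonds change. On its position: the blind forecast that the transition state would be central does not hold: judged by how far the bond changes have come, the transition state is early.

Which of the two bonds has moved further there? O2-C7 is further along than C9-C8 at the transition state. The midpoints of the two changes can be asked for as well: O2-C7 is half changed at 38% of the stretch of the path in which the bonds change, and C9-C8 is half changed at 61% of that stretch. Regarding the sequence, the blind forecast that O2-C7 would change before C9-C8 along the path has the numbers leaning in its favour: they put O2-C7 ahead, though not by enough on every measure for a firm call.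

Is there any halt on the way? The forecast that the path would run in one stage holds: the path runs in one stage.

What remains to be looked at is the product end, with the same two distances in view: 96% into the stretch of the path in which the bonds change, the electronic energy at B3LYP-D3(BJ)/def2-SVP in the gas phase stands at 12.0 kcal/mol below the minimum at the reactant end of the path; C9-C8 is 1.63 Å long (bond order 0.91), O2-C7 is 2.37 Å long (0.04).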